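The bonds to be made and broken carry their atom labels in `C1CO[B:2]([CH2:5][CH:4]=[CH2:8])O1.C=C[CH:9]=[O:3]>>C=C[C@@H:9]([CH2:8][CH:4]=[CH2:5])[O:3][B:2]1OCCO1`. The boron reagent holds B2 in a ring of five atoms, closed by two oxygens and a two-carbon bridge, and B2 also bears an allyl group through its methylene carbon C5; C4 is the inner alkene carbon of that group and C8 its terminal methylene. The partner is acrolein, an aldehyde whose carbonyl carbon C9 holds O3, a hydrogen and a vinyl group. In the one step drawn, C8-C9 forms between the terminal methylene and the carbonyl carbon, B2-O3 forms between boron and the carbonyl oxygen, and C5-B2 breaks. In the same step, C4-C5 rises to a double bond, C8-C4 drops to a single bond and O3-C9 drops to a single bond. The reacting atoms form a ring of six atoms at the transition state, boat in shape. In the product, C9 bears a new allyl chain through C8 beside its vinyl group, hydrogen and O3, and B2 bears O3 where it bore C5. The numbers of 37 reactions of our own computing, each, as drawn, an allylboration of an aldehyde, stand together on a card (a summary in numbers, counted over reactions of one class) of this reaction's class; all of them pair 2-allyl-1,3,2-dioxaborolane with an aliphatic aldehyde, or a dimethyl allylic boronate with an aliphatic aldehyde or oxazole-2-carbaldehyde; where a reaction has more than one path, the card counts the one that passes through a boat-shaped saddle point. Measured from the separated molecules, every barrier here is an electronic energy at ωB97M-V/def2-TZVP//B3LYP-D3(BJ)/def2-SVP in the gas phase. 11.7 kcal/mol is the card's median barrier, and 9.1 kcal/mol to 14.3 kcal/mol holds eight of ten of its barriers. Estimating each member by the median of all the others gives a mean absolute error of 1.8 kcal/mol, and 62% of the members come out within two kcal/mol. Estimated from the other members alone, this reaction's barrier is 11.7 kcal/mol. This reaction's barrier from the calculation itself is 15.0 kcal/mol. That lies over the upper end of the span of the card's middle eight tenths. At 3.3 kcal/mol too low, the estimate's miss is larger than the card's mean error of 1.8 kcal/mol. At the saddle point, the card has C8-C9 between 2.22 Å and 2.38 Å in eight of ten reactions and estimates 2.28 Å; calculated: 2.25 Å; the card has B2-O3 between 1.52 Å and 1.62 Å in eight of ten reactions and estimates 1.57 Å; calculated: 1.50 Å; the card has C5-B2 between 1.72 Å and 1.81 Å in eight of ten reactions and estimates 1.77 Å; calculated: 1.82 Å.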